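`CC(C)(C)C=[C:3]=[O:5].O=[C:8]=[CH:7]Cl`

A tert-butyl group sits on the carbon next to C3, and a chlorine atom and a hydrogen sit on C7, in the reaction `CC(C)(C)C=[C:3]=[O:5].O=[C:8]=[CH:7]Cl>>CC(C)(C)/C=[C:3]1\[O:5][C:8](=O)[C@H:7]1Cl`. As drawn, from left to right, this step is a [2+2] cycloaddition of two ketenes to a 4-alkylidene beta-lactone (the diketene type). The molecule on the left is tert-butylketene: the carbon bearing the tert-butyl group and one hydrogen is double-bonded to C3, and C3 is double-bonded to O5. C3 is the central ketene carbon and carries no hydrogen. The second molecule is chloroketene, also with two cumulated double bonds: C7 at one end bears the chlorine and the hydrogen, C8 stands in the centre, and an unlabelled oxygen is double-bonded to C8. Each ketene brings a different double bond to the reaction. From tert-butylketene it is C3-O5, the carbon-oxygen double bond, and the carbon-carbon double bond at C3 stays as drawn. From chloroketene it is C7-C8, the carbon-carbon double bond, and the carbon-oxygen double bond at C8 stays as drawn. The new bond C7-C3 joins the chlorine-bearing end of one ketene to the central carbon of the other. The new bond C8-O5 joins the central carbon of chloroketene to the oxygen of tert-butylketene. C3-O5 drops to a single bond, and C7-C8 drops to a single bond. The product holds a ring of four atoms, C3, O5, C8 and C7. In it, C3 bears the exocyclic double bond to the carbon with the tert-butyl group, C8 bears the exocyclic carbonyl oxygen, and C7 is a stereocentre with its chlorine and hydrogen, in the one configuration drawn. Barriers from the separated molecules, in electronic energy, in the gas phase, on geometries optimised at B3LYP-D3(BJ)/def2-SVP. 19.9 kcal/mol at M06-2X/def2-TZVP, 18.7 kcal/mol at ωB97M-V/def2-TZVP: this step's barrier moves by -1.2 kcal/mol between the two. That move has a median of -0.9 kcal/mol in its class (266 steps computed alike) and runs from -1.8 kcal/mol to -0.3 kcal/mol in eight of ten: this step lies inside that span. A next step of this class computed alike: its barrier at M06-2X/def2-TZVP plus the class's median, give or take 0.9 kcal/mol, is what to expect at ωB97M-V/def2-TZVP: it held in eight of ten or more of these steps. This step's own sum, 19.0 kcal/mol, misses its barrier at ωB97M-V/def2-TZVP by 0.3 kcal/mol: within the allowance.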